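I start from the ring of atoms in which the bonds change, and for that I need the reaction as drawn: `CC(=O)O/[CH:6]=[CH:1]/[C:2](C)=[CH2:9].C[C:4]#[C:3]C#N>>CC(=O)O[C@H:6]1[CH:1]=[C:2](C)[CH2:9][C:3](C#N)=[C:4]1C`. At the saddle point the reacting atoms form a ring of six atoms: C9, C2, C1, C6, C4 and C3. As drawn, from left to right, this step is a Diels-Alder reaction with an alkyne as the dienophile.

Now I read the bonds off the drawing. Two bonds form: C9-C3 and C6-C4. C9 is the methylene end of the first reactant. C6 carries the acetoxy group. C3 carries the cyano group, and C4 carries a methyl group. C1-C6 drops to a single bond. C9-C2 drops to a single bond. C2-C1 rises to a double bond. C3-C4 is drawn triple on the left and double on the right. That settles the connectivity, and I move on.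

The saddle point and the minima on both sides were optimised at B3LYP-D3(BJ)/def2-SVP. Every other level here is a single point on those geometries. So I have three questions. What does going to another level do to the barrier of this step? How high is that barrier at each level? What is the reaction energy at each level?

I need the convention in place: what follows is electronic energy at B3LYP-D3(BJ)/def2-SVP in the gas phase, with each barrier counted from the separated molecules, wherever nothing else is named.

I take the shifts ahead of the barriers. I begin with the dispersion term: at B3LYP-D3(BJ)/def2-SVP, in electronic energy, the D3(BJ) dispersion term lowers the barrier, counted from the separated molecules, by 10.3 kcal/mol. I turn to the next level: with B3LYP-D3(BJ)/def2-SVP as the reference, ωB97M-V/def2-TZVP//B3LYP-D3(BJ)/def2-SVP gives a barrier, counted from the separated molecules, that is 5.5 kcal/mol higher, in electronic energy in the gas phase. Then I take one further level: with B3LYP-D3(BJ)/def2-SVP as the reference, ωB97X-D/def2-TZVP//B3LYP-D3(BJ)/def2-SVP gives a barrier, counted from the separated molecules, that is 7.1 kcal/mol higher, in electronic energy in the gas phase.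

Now for the height of the barrier itself, at each level in turn. Level after level on the same structures (the saddle point and the minima on both sides, from B3LYP-D3(BJ)/def2-SVP), the barrier in electronic energy above the separated molecules in the gas phase reads 16.2 kcal/mol at B3LYP-D3(BJ)/def2-SVP, 26.5 kcal/mol at B3LYP/def2-SVP, 15.2 kcal/mol at B3LYP-D3(BJ)/6-31G(d), 21.7 kcal/mol at ωB97M-V/def2-TZVP and 23.3 kcal/mol at ωB97X-D/def2-TZVP.

That leaves the two sides of the step, the separate molecules against the product. I begin at the geometry's own level, with a reaction energy that comes to -61.7 kcal/mol between the separate, relaxed molecules of the two sides, in electronic energy at B3LYP-D3(BJ)/def2-SVP in the gas phase. Next I write down a reaction energy that comes to -52.5 kcal/mol between the separate, relaxed molecules of the two sides, in electronic energy at B3LYP/def2-SVP//B3LYP-D3(BJ)/def2-SVP in the gas phase. Beside it I put a reaction energy that comes to -62.9 kcal/mol between the separate, relaxed molecules of the two sides, in electronic energy at B3LYP-D3(BJ)/6-31G(d)//B3LYP-D3(BJ)/def2-SVP in the gas phase. Then I have a reaction energy that comes to -64.1 kcal/mol between the separate, relaxed molecules of the two sides, in electronic energy at ωB97M-V/def2-TZVP//B3LYP-D3(BJ)/def2-SVP in the gas phase. I close with a reaction energy that comes to -62.6 kcal/mol between the separate, relaxed molecules of the two sides, in electronic energy at ωB97X-D/def2-TZVP//B3LYP-D3(BJ)/def2-SVP in the gas phase.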